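The bonds to make and break are read off `C/[CH:9]=[CH:4]/[CH2:8][O:6]/[CH:3]=[CH:1]\OC(F)(F)F>>C[C@H:9]([CH:4]=[CH2:8])[C@@H:1](OC(F)(F)F)[CH:3]=[O:6]`: C1-C9 forms and O6-C8 breaks. The step drawn here, read from left to right, is a Claisen-type [3,3]-sigmatropic rearrangement of an allyl vinyl or allyl aryl ether, sulfide or amine. The reactant is an open-chain ether in which O6 joins two carbon chains. On one side stands the methylene carbon C8, attached to C4, and C4 is double-bonded to C9; this alkene is drawn trans, and C9 carries a methyl group. On the other side O6 is attached to C3, which is double-bonded to C1; this alkene is drawn cis, and C1 carries a trifluoromethoxy group. In the product, C3-O6 rises to a double bond and C1-C3 drops to a single bond, which gives an aldehyde at C3. C8-C4 rises to a double bond and C4-C9 drops to a single bond, which gives a terminal vinyl group on C9. C1 and C9 are adjacent stereocentres in the product, each with one hydrogen, and the drawing specifies both configurations. At the saddle point, the six reacting atoms form a ring, a chair. All barriers rest on electronic energies from B3LYP-D3(BJ)/def2-SVP; every structure stays as optimised in the gas phase; a solvent model changes the energy alone; the zero of every barrier is the reactant at its lowest located minimum. For this step a barrier of 26.2 kcal/mol in the gas phase stands beside one of 23.9 kcal/mol in a conductor-like polarizable continuum model of acetonitrile: the change of medium shifts the barrier by -2.3 kcal/mol. Among the steps counted for the class, 2,229 in all, the same change of medium shifts the barrier by -1.2 kcal/mol in the median, and by -2.1 kcal/mol to -0.2 kcal/mol in eight of ten; this step, itself counted, lies below that span. Where a further step of this class comes in, take 1.2 kcal/mol off its barrier in the gas phase to estimate the one in the conductor-like model of acetonitrile, the margin being 1.0 kcal/mol, the span's greatest distance from the median; no error of a continuum model is in that margin, only the spread of the shift; at 1.0 kcal/mol the margin is over half of the median's 1.2 kcal/mol: the rule says which way the barrier shifts rather than how far. On the present step 26.2 kcal/mol less 1.2 kcal/mol comes out at 25.0 kcal/mol, and the calculation in the conductor-like model of acetonitrile has 23.9 kcal/mol, so that 1.1 kcal/mol lies between the two, outside the margin; had nothing been taken off, 2.3 kcal/mol would lie between the two.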